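`COc1cccc([N+:1]([CH-:9][C:7](C)=[CH2:5])=[CH2:3])c1>>COc1cccc([N:1]2[CH:9]=[C:7](C)[CH2:5][CH2:3]2)c1`

`C[C:7](=[CH2:5])[CH-:9][N+:1](c1ccc(C#N)cc1)=[CH2:3]>>C[C:7]1=[CH:9][N:1](c2ccc(C#N)cc2)[CH2:3][CH2:5]1`

One class holds both reactions shown: taken from left to right as drawn, either one is a 1,5-electrocyclisation of a C-vinyl azomethine ylide.

The single change between the two structures lies in the aryl group on N1: a 3-methoxyphenyl group in the 3-methoxyphenyl member, a 4-cyanophenyl group in the 4-cyanophenyl member. On the left-hand side of each reaction stands an azomethine ylide. N1 bears a formal positive charge and a double bond to the methylene carbon C3; C9, bonded to N1, bears a formal negative charge. C9 is also bonded to C7, which carries a methyl group and a double bond to the methylene carbon C5. The right-hand side of each reaction is a neutral molecule with a five-membered ring of one nitrogen and four carbons. It has one bond that the left-hand side lacks: C3-C5 forms and closes this ring. N1-C3 drops to a single bond, C7-C5 drops to a single bond, and C9-C7 rises to a double bond. The formal charges on N1 and C9 are gone. On both sides the aryl group stands directly on N1, an atom whose bonds change. The methoxy group of the 3-methoxyphenyl member sits further off, meta to the ring carbon bonded to N1; the cyano group of the 4-cyanophenyl member sits para to that carbon.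

Right-hand side less left-hand side, taken between the reactant and the product, each at its lowest located minimum: that is either member's reaction energy; structures are not part of the comparison: reactants and products are those optimised at B3LYP-D3(BJ)/def2-SVP for both levels; the reaction energies compared are electronic ones, for the gas phase; reaction energies are ranked with their signs, the more negative being the lower, and not ranked at 1.0 kcal/mol or less apart. The reaction energies at B3LYP/def2-SVP are -46.0 kcal/mol (the 3-methoxyphenyl member) and -49.8 kcal/mol (the 4-cyanophenyl member): the 4-cyanophenyl member is lower in reaction energy by 3.8 kcal/mol. For the reaction energy at B3LYP-D3(BJ)/def2-SVP the calculation returns -45.9 kcal/mol for the 3-methoxyphenyl member and -49.7 kcal/mol for the 4-cyanophenyl member, so that the 4-cyanophenyl member lies 3.8 kcal/mol lower. The difference, the 4-cyanophenyl member's reaction energy less the 3-methoxyphenyl member's, is itself a reaction energy: that of a formal exchange, the 4-cyanophenyl member's reaction run forwards and the 3-methoxyphenyl member's run backwards. The 3-methoxyphenyl member's reaction energy shifts by +0.1 kcal/mol between B3LYP/def2-SVP and B3LYP-D3(BJ)/def2-SVP; the 4-cyanophenyl member's shifts by +0.1 kcal/mol: the difference stays at -3.8 kcal/mol, the same to the tenth. For this class the count runs over 154 pairs, which draw on 112 reactions: a pair's difference changes by a median of 0.2 kcal/mol, against 0.6 kcal/mol for a reaction energy alone, both as sizes; in eight pairs out of ten the change is 0.8 kcal/mol or less; for the 129 pairs that can be ranked at B3LYP/def2-SVP, the ranking at B3LYP-D3(BJ)/def2-SVP is the same in 126, reversed in none and too close to call in 3; this pair is one of the pairs counted for the class. Given a further pair from this class, carry the difference at B3LYP/def2-SVP over unchanged; eight times out of ten the difference at B3LYP-D3(BJ)/def2-SVP lies within 0.8 kcal/mol of that; the lower member stays the lower in 126 of 129 pairs that can be ranked; one reaction energy alone shifts by 0.6 kcal/mol in the median, at least double the 0.2 kcal/mol of a difference; agreement between the two settings is counted; the accuracy of either level is a separate matter. The rule holds exactly here: the difference is the same to the tenth at both settings; the 4-cyanophenyl member stays the lower member, at B3LYP/def2-SVP and at B3LYP-D3(BJ)/def2-SVP.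

How often such an estimate holds was counted on some computed cases of the class; for further cases it may hold less often.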